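Look at the reaction as drawn: `C[C@@H:9]([OH:8])[CH2:3]NC=O>>C[CH:9]=[CH:3]N[CH+][O-].[OH2:8]`. What sits on the reacting atoms? C9 carries a methyl group, a hydrogen and the hydroxyl oxygen O8. Its neighbour C3 carries H3, a further hydrogen and the nitrogen, and that nitrogen bears a formyl group. On the right-hand side you find water, and in the other product the formyl carbon is drawn with a positive charge and its oxygen with a negative one.

What has to happen? O8-H3 forms, C3-H3 breaks, C9-O8 breaks, and C9-C3 rises to a double bond. The hydrogen from C3 ends up on the oxygen from C9, and water leaves. At the saddle point the reacting atoms form a ring of four atoms. The saddle point and the minima on both sides were optimised at B3LYP-D3(BJ)/def2-SVP, in the gas phase, and every other level is a single point on those geometries.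

Two questions are open for you. How high is the barrier at the geometry's own level? And how far does the number differ at the other levels? Barriers are counted from the minimum at the reactant end of the path; unless something else is named they are given in electronic energy, in the gas phase, at B3LYP-D3(BJ)/def2-SVP. For this step the calculation gives a barrier in electronic energy above the minimum at the reactant end of the path at B3LYP-D3(BJ)/def2-SVP in the gas phase that comes to 62.6 kcal/mol. Stay on the same basis set and on the same geometries, and you meet a barrier in electronic energy above the minimum at the reactant end of the path at B3LYP/def2-SVP//B3LYP-D3(BJ)/def2-SVP in the gas phase that comes to 63.4 kcal/mol. Two further levels share another basis set. The first of them yields a barrier in electronic energy above the minimum at the reactant end of the path at M06-2X/def2-TZVP//B3LYP-D3(BJ)/def2-SVP in the gas phase that comes to 65.9 kcal/mol. The second arrives at a barrier in electronic energy above the minimum at the reactant end of the path at ωB97M-V/def2-TZVP//B3LYP-D3(BJ)/def2-SVP in the gas phase that comes to 65.3 kcal/mol.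

Now turn to the two ends of the path. The geometry's own level has a reaction energy of 12.9 kcal/mol in electronic energy between the minima at the two ends of the path at B3LYP-D3(BJ)/def2-SVP in the gas phase. With the same basis set, on the same geometries, you meet a reaction energy of 12.5 kcal/mol in electronic energy between the minima at the two ends of the path at B3LYP/def2-SVP//B3LYP-D3(BJ)/def2-SVP in the gas phase. The two remaining levels give a reaction energy of 11.8 kcal/mol in electronic energy between the minima at the two ends of the path at M06-2X/def2-TZVP//B3LYP-D3(BJ)/def2-SVP in the gas phase and a reaction energy of 12.3 kcal/mol in electronic energy between the minima at the two ends of the path at ωB97M-V/def2-TZVP//B3LYP-D3(BJ)/def2-SVP in the gas phase.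

What does the dispersion term do to the barrier? At B3LYP-D3(BJ)/def2-SVP, in electronic energy, the D3(BJ) dispersion term moves the barrier, counted from the minimum at the reactant end of the path, by 0.8 kcal/mol, which counts as about the same. And the other two levels, set against the geometry's own, in the same order? In electronic energy in the gas phase, the change from B3LYP-D3(BJ)/def2-SVP to M06-2X/def2-TZVP//B3LYP-D3(BJ)/def2-SVP raises the barrier, counted from the minimum at the reactant end of the path, by 3.3 kcal/mol. For the last level, the answer runs like this: in electronic energy in the gas phase, the change from B3LYP-D3(BJ)/def2-SVP to ωB97M-V/def2-TZVP//B3LYP-D3(BJ)/def2-SVP raises the barrier, counted from the minimum at the reactant end of the path, by 2.7 kcal/mol.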